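`CC[C:7]1=[CH:8][C@@H:5](C)[N:3]=[N:4][CH2:2]1`

A: In this six-membered ring a methyl group sits on C5, beside N3, and an ethyl group sits on C7, between C2 and C8. C2 is a methylene attached to N4, and C8 bears one hydrogen.

B: How does the ring read, going round?

A: It reads C2, N4, N3, C5, C8, C7, with C7 joined back to C2. It holds two double bonds as drawn, C7-C8 and N3-N4.

B: And the whole change?

A: The reaction is `CC[C:7]1=[CH:8][C@@H:5](C)[N:3]=[N:4][CH2:2]1>>CC[C:7](/[CH:8]=[CH:5]/C)=[CH2:2].[N:3]#[N:4]`.

B: So the two nitrogens leave as one molecule. Which bonds must go for that?

A: C5-N3 breaks and C2-N4 breaks. Those are the two ring bonds that tie N3 and N4 to carbon.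

B: What becomes of the four carbons left behind?

A: They end up as an open chain running C2, C7, C8, C5. C5-C8 rises to a double bond, C7-C2 rises to a double bond, and C8-C7 drops to a single bond.

B: And the nitrogen pair?

A: N3-N4 rises to a triple bond, and that unit departs as dinitrogen.

B: Does any bond to hydrogen change?

A: None does as drawn: C2 keeps two hydrogens, and C8 and C5 keep one each.

B: Where do the substituents end up?

A: The methyl group stays on C5 and the ethyl group stays on C7, with C2 as the methylene end of the diene. C5 is a stereocentre in the ring and no longer one in the diene.

B: How high does the calculation put this step?

A: Energies are electronic, at B3LYP-D3(BJ)/def2-SVP; the barrier is counted from the minimum at the reactant end of the path; each number in a solvent rests on single points at the gas-phase geometries and is set against the gas phase; 0.5 kcal/mol or less counts as about the same. For the step from ring to diene and dinitrogen, the calculation gives a barrier of 9.5 kcal/mol in the gas phase.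

B: For acetonitrile, the conductor-like model raises the barrier by 1.9 kcal/mol; SMD raises it by 2.5 kcal/mol.

A: For toluene, the conductor-like model raises the barrier by 1.1 kcal/mol; SMD raises it by 1.3 kcal/mol.

B: Of the two solvents in the conductor-like model, acetonitrile gives the higher barrier, by 0.8 kcal/mol.

A: The charges are IAO charges. The labelled atoms are the six ring atoms as drawn, C2, N3, N4, C5, C7 and C8, and at them C5-N3 and C2-N4 break, C5-C8 and C7-C2 rise to double bonds, N3-N4 rises to a triple bond, and C8-C7 drops to a single bond.

B: The labelled atoms bear about as much charge, whatever its sign, at the transition state as at the reactant end of the path. Of every 100 steps computed alike whose labelled atoms bear about as much charge, signs aside, at the transition state, acetonitrile in the conductor-like model lowers the barrier in 51, leaves it about the same in 33 and raises it in 16: this step is one of the 16 with the higher barrier; in SMD acetonitrile raises this step's barrier.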